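`CC(C)(C)[CH:6]=[C:4]=O.ClC=[C:7]=[O:1]`

On the left of this reaction stand two ketenes, each with a different group next to its central carbon: a tert-butyl group and a hydrogen on C6 in the one, a chlorine and a hydrogen on the carbon attached to C7 in the other. The step is drawn as `CC(C)(C)[CH:6]=[C:4]=O.ClC=[C:7]=[O:1]>>CC(C)(C)[C@@H:6]1[C:4](=O)[O:1]/[C:7]1=C/Cl`. The step drawn here, read from left to right, is a [2+2] cycloaddition of two ketenes to a 4-alkylidene beta-lactone (the diketene type).

In tert-butyl ketene, C6 is doubly bonded to C4, and C4 is doubly bonded to an oxygen that carries no label. In chloroketene, the carbon bearing the chlorine is doubly bonded to C7, and C7 is doubly bonded to O1. C4 and C7 are the central carbons of their ketenes, C6 is a terminal carbon, and O1 is a ketene oxygen. Of the four labelled atoms, C6 and C4 belong to tert-butyl ketene, while C7 and O1 belong to chloroketene.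

Two bonds form, and each joins one molecule to the other. C6-C7 links the terminal carbon of tert-butyl ketene to the central carbon of chloroketene. C4-O1 links the central carbon of tert-butyl ketene to the oxygen of chloroketene. No bond breaks as drawn. C6-C4 drops to a single bond, and C7-O1 drops to a single bond. The double bond from C4 to its unlabelled oxygen is drawn on both sides of the arrow, and so is the double bond from C7 to the chlorine-bearing carbon.

The product has a new four-membered ring of C6, C7, O1 and C4, with O1 as its one oxygen. Outside the ring, C4 bears the carbonyl oxygen, C7 bears the chlorine-bearing carbon through a double bond, and C6 bears the tert-butyl group and a hydrogen, drawn as a stereocentre.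

Counted from the separated molecules; in this class two molecules meet at the saddle point; all at B3LYP-D3(BJ)/def2-SVP, geometries and harmonic frequencies too, as ideal gases at 298.15 K and 1 atm each. The Gibbs free energy of activation is the electronic barrier plus the changes in zero-point energy and thermal enthalpy, plus the entropy term, which is minus the temperature times the change in entropy. The barrier goes from 13.3 kcal/mol in electronic energy to 28.2 kcal/mol in free energy: by +14.9 kcal/mol. The entropy term alone comes to +14.0 kcal/mol: at the saddle point two molecules move as one unit, and free motion has turned into vibration. Over 272 counted reactions of the class: a median of +14.0 kcal/mol, +13.1 kcal/mol to +14.9 kcal/mol for four in five; here it lies at the upper end of that range. Among these reactions a correction of +14.0 kcal/mol brought the electronic barrier to the one in free energy, within a margin of 0.9 kcal/mol, in at least four cases in five. For this reaction the sum is 27.3 kcal/mol, the computed barrier 28.2 kcal/mol: a gap of 0.9 kcal/mol, inside the margin.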